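`C[C:7]1=[C:6](C2CCC2)[CH2:5][C:2](=O)[O:3][CH2:4]1>>C[C:7]([C:6](C1CCC1)=[CH2:5])=[CH2:4].O=[C:2]=[O:3]`

`C[C:7]1=[C:6](F)[CH2:5][C:2](=O)[O:3][CH2:4]1>>C[C:7]([C:6](F)=[CH2:5])=[CH2:4].O=[C:2]=[O:3]`

Taken from left to right as drawn, the one reaction is a retro-hetero-Diels-Alder loss of carbon dioxide from a 3,6-dihydro-2-pyranone to a diene and so is the other.

One change between the two: the group on C6 is a cyclobutyl group in the cyclobutyl member and a fluorine atom in the fluoro member. Left-hand side of each reaction: one molecule, a six-membered ring with one ring oxygen and a carbonyl group on the ring. Right-hand side of each: two molecules, an open-chain diene and carbon dioxide. The bond changes are the same in both members. Two bonds break: C5-C2 and C4-O3. O3-C2 rises to a double bond, and C2 and O3 now belong to carbon dioxide. The atoms C4, C7, C6 and C5 make up the diene chain: C7-C4 and C5-C6 each rise to a double bond, and C6-C7 drops to a single bond. The changed group sits on C6 on both sides. So it sits on an atom whose bond orders change, though neither broken bond ends there. On the left, C6 is next to C5, which loses its bond to C2. On the right, C6 is an inner carbon of the diene.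

Right-hand side less left-hand side, taken between the separate, relaxed molecules of the two sides: that is either member's reaction energy; the level B3LYP-D3(BJ)/def2-SVP and the gas phase are common to the four reaction energies; a difference of 1.0 kcal/mol or less is too close to call; above that, the lower reaction energy is the more negative or less positive one; structures are not part of the comparison: reactants and products are those of B3LYP-D3(BJ)/def2-SVP, and so are the harmonic frequencies; free energy is meant at 298.15 K, with each molecule as an ideal gas at 1 atm; where one molecule becomes two, vibration is traded for the free motion of a further molecule, and the entropy so gained puts the reaction energy in free energy below the electronic one.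

Taken in electronic energy, the reaction energy is 3.9 kcal/mol in the cyclobutyl member's case and 1.7 kcal/mol in the fluoro member's: a difference of 2.2 kcal/mol, and the fluoro member lies lower.

In free energy, -10.1 kcal/mol is computed as the reaction energy of the cyclobutyl member, -11.6 kcal/mol as that of the fluoro member; the fluoro member's reaction energy is the lower of the two, by 1.5 kcal/mol.

Subtracting the cyclobutyl member's reaction energy from the fluoro member's gives the energy of a formal exchange: the fluoro member's reaction forwards, the cyclobutyl member's backwards.

As the kind of energy changes, the cyclobutyl member's reaction energy shifts by -14.0 kcal/mol, the fluoro member's by -13.3 kcal/mol; the difference between the two changes by 0.7 kcal/mol, from -2.2 kcal/mol to -1.5 kcal/mol.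

In this class, where 300 pairs of 247 reactions are counted, signs aside, the median is 14.4 kcal/mol for a reaction energy's shift and 0.5 kcal/mol for a difference's change, and 1.2 kcal/mol bounds the change in eight pairs out of ten; a lower member is named in electronic energy in 215 pairs; in free energy that member stays lower in 176, gives way in 1, and the call is too close in 38; this pair was itself counted.

In the case of one more pair from this class, take the difference in free energy to be its value in electronic energy: within 1.2 kcal/mol of that value eight times out of ten; the ranking is kept in 176 of 215 ranked pairs; for a single reaction energy the median shift is 14.4 kcal/mol, two times the difference's 0.5 kcal/mol or more; the accuracy of the harmonic treatment is not what these counts test.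

For this pair the rule is off by 0.7 kcal/mol, a miss within the 1.2 kcal/mol that covers eight pairs in ten; the fluoro member stays the lower member, in electronic energy and in free energy.

How often such an estimate holds was counted on some computed cases of the class; for further cases it may hold less often.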